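`CC(C)(C)[N:4]=[N+:7]=[N-:1].FC[C:6]#[CH:9]`

The ring where the bonds change has five atoms at the saddle point: N4, N7 and N1 of `CC(C)(C)[N:4]=[N+:7]=[N-:1]`, and C6 and C9 of `FC[C:6]#[CH:9]`. Written out, the step is `CC(C)(C)[N:4]=[N+:7]=[N-:1].FC[C:6]#[CH:9]>>CC(C)(C)[n:4]1[n:7][n:1][c:6](CF)[cH:9]1`. The step drawn here, read from left to right, is a 1,3-dipolar cycloaddition of an azide to an alkyne.

Reading the drawing: N4 carries the tert-butyl group, N7 has the formal plus charge and N1 the formal minus charge. In the other molecule, C9 carries the hydrogen and C6 carries the fluoromethyl group. Two bonds form, N4-C9 and N1-C6. The nitrogen with the tert-butyl group is joined to the carbon with the hydrogen, and the end nitrogen to the carbon with the fluoromethyl group, which gives `CC(C)(C)[n:4]1[cH:9][c:6](CF)[n:1][n:7]1`. The drawing has N4-N7 and N7-N1 as double bonds in `CC(C)(C)N=[N+]=[N-]`, and C9-C6 as a triple bond in `C#CCF`.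

The saddle point and the minima on both sides were optimised at B3LYP-D3(BJ)/def2-SVP, the geometry's own level. Every other level below is a single point on those geometries. Two questions are open. How high is the barrier at each level? And how far does each level stand from the geometry's own?

Energies are given in electronic energy at B3LYP-D3(BJ)/def2-SVP in the gas phase and a barrier is counted from the separated molecules, unless something else is named. The calculation gives the step a 14.2 kcal/mol barrier at B3LYP-D3(BJ)/def2-SVP in the gas phase, in electronic energy, above the separated molecules. For the whole step it has a reaction energy of -76.4 kcal/mol at B3LYP-D3(BJ)/def2-SVP in the gas phase, in electronic energy, between the separate, relaxed molecules of the two sides.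

Now the functional stays and the basis set is swapped, which brings in B3LYP-D3(BJ)/def2-TZVP. On those geometries the climb comes out as an 18.2 kcal/mol barrier at B3LYP-D3(BJ)/def2-TZVP//B3LYP-D3(BJ)/def2-SVP in the gas phase, in electronic energy, above the separated molecules. Its figure for the whole step is a reaction energy of -67.7 kcal/mol at B3LYP-D3(BJ)/def2-TZVP//B3LYP-D3(BJ)/def2-SVP in the gas phase, in electronic energy, between the separate, relaxed molecules of the two sides. Set against B3LYP-D3(BJ)/def2-SVP, B3LYP-D3(BJ)/def2-TZVP//B3LYP-D3(BJ)/def2-SVP raises the barrier, counted from the separated molecules, by 4.0 kcal/mol; both barriers are in electronic energy in the gas phase.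

Next is B3LYP/def2-SVP, with the basis set of the geometry's own level and a different functional. On the same geometries the step carries a 19.7 kcal/mol barrier at B3LYP/def2-SVP//B3LYP-D3(BJ)/def2-SVP in the gas phase, in electronic energy, above the separated molecules. On the same two sides, the whole step comes out with a reaction energy of -70.7 kcal/mol at B3LYP/def2-SVP//B3LYP-D3(BJ)/def2-SVP in the gas phase, in electronic energy, between the separate, relaxed molecules of the two sides. Set against B3LYP-D3(BJ)/def2-SVP, B3LYP/def2-SVP//B3LYP-D3(BJ)/def2-SVP raises the barrier, counted from the separated molecules, by 5.5 kcal/mol; both barriers are in electronic energy in the gas phase.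

Then B3LYP/6-31G(d): the functional of the level just before, with another basis set. On those geometries the calculation brings an 18.5 kcal/mol barrier at B3LYP/6-31G(d)//B3LYP-D3(BJ)/def2-SVP in the gas phase, in electronic energy, above the separated molecules. For the whole step there is a reaction energy of -71.8 kcal/mol at B3LYP/6-31G(d)//B3LYP-D3(BJ)/def2-SVP in the gas phase, in electronic energy, between the separate, relaxed molecules of the two sides. Set against B3LYP-D3(BJ)/def2-SVP, B3LYP/6-31G(d)//B3LYP-D3(BJ)/def2-SVP raises the barrier, counted from the separated molecules, by 4.3 kcal/mol; both barriers are in electronic energy in the gas phase.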